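Take the reaction as drawn, `CC[C:1]#[N+:6][CH2-:3].CC(=O)[C:7]#[CH:4]>>CC[C:1]1=[N:6][CH2:3][C:7](C(C)=O)=[CH:4]1`, and ask which groups sit on or next to the reacting atoms. The step drawn here, read from left to right, is a 1,3-dipolar cycloaddition of a nitrile ylide to an alkyne.

What do you have on the left? One molecule is the ylide: C1 carries an ethyl group and is triply bonded to N6, which bears the positive formal charge, and N6 is joined to C3, a methylene end with the negative formal charge. The other molecule is a ketone with an alkyne in it: its acetyl group stands on C7, C7 is triply bonded to C4, and C4 carries one hydrogen.

And on the right? You have one neutral molecule, and it holds a five-membered ring with one nitrogen atom. Its ring atoms, in order, are C1, N6, C3, C7 and C4.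

Which bonds are new? Two: C1-C4 forms, joining the ethyl-bearing carbon to the hydrogen-bearing carbon, and C3-C7 forms, joining the methylene end to the acetyl-bearing carbon. Which bonds are gone? None: nothing breaks in the drawing. C4-C7, a triple bond on the left, is a double bond on the right, and the carbon-nitrogen triple bond of the ylide is a double bond in the ring.

The energies are electronic, in the gas phase; both levels are run on one set of geometries, from B3LYP-D3(BJ)/def2-SVP; by reaction energy is meant the difference between the separate, relaxed molecules of the two sides. At B3LYP-D3(BJ)/def2-SVP this step's reaction energy is -98.4 kcal/mol; at B3LYP-D3(BJ)/def2-TZVP it is -92.8 kcal/mol, a shift of +5.6 kcal/mol. For this class (296 counted steps), the shift has a median of +5.6 kcal/mol, eight of ten from +5.1 kcal/mol to +6.4 kcal/mol; this step, one of those counted, lies inside that span. As to a further step of the class, the estimate of the reaction energy at B3LYP-D3(BJ)/def2-TZVP is the value at B3LYP-D3(BJ)/def2-SVP plus 5.6 kcal/mol; 0.8 kcal/mol is the margin, as far as that span reaches from the median; what the margin covers is the shift's spread among the counted steps, not the error of either level. On this step -98.4 kcal/mol plus 5.6 kcal/mol gives -92.8 kcal/mol, which is the value computed at B3LYP-D3(BJ)/def2-TZVP to the tenth.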